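Bonds to make in `COC(=O)[N:5]=[N+:7]=[N-:4].FC(F)C[C:6]#[CH:9]>>COC(=O)[n:5]1[n:7][n:4][c:6](CC(F)F)[cH:9]1`: N5-C9 and N4-C6. No bond breaks outright. Read the left side atom by atom. The azide `COC(=O)[N:5]=[N+:7]=[N-:4]` is a chain of three nitrogens: N5 carries the methoxycarbonyl group, N7 stands in the middle with the formal plus charge, and N4 is the end atom with the formal minus charge. The alkyne `FC(F)C[C:6]#[CH:9]` has C9 as its terminal carbon, with one hydrogen, and C6 as its inner carbon, which carries the difluoroethyl chain. Across the arrow stands `COC(=O)[n:5]1[cH:9][c:6](CC(F)F)[n:4][n:7]1`. N5 is now bonded to C9 and N4 to C6, so the methoxycarbonyl group ends up on a ring nitrogen next to the carbon that keeps its hydrogen, and the chain ends up on the carbon next to N4. The ring of that product has five members, three nitrogens and two carbons. C9-C6 is drawn as a triple bond on the left and N7-N4 as a double bond; both stand inside the ring on the right.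

As drawn, from left to right, this step is a 1,3-dipolar cycloaddition of an azide to an alkyne.

The geometry work happened once: the saddle point and the minima on both sides were optimised at B3LYP-D3(BJ)/def2-SVP. Every other level in these notes is a single point on those geometries. Open questions for later me: how high is the barrier at the geometry's own level, what does each other level do to that number, and how does the reaction energy read across the same levels? The setting, unless another is named: electronic energy, B3LYP-D3(BJ)/def2-SVP, the gas phase, with a barrier measured from the separated molecules.

Shifts come first, barriers after, and the levels go in the same order both times: one functional after another, then one basis set after another. Keeping the basis set, in electronic energy in the gas phase, the change from B3LYP-D3(BJ)/def2-SVP to B3LYP/def2-SVP//B3LYP-D3(BJ)/def2-SVP raises the barrier, counted from the separated molecules, by 5.2 kcal/mol. With another functional and another basis set, in electronic energy in the gas phase, the change from B3LYP-D3(BJ)/def2-SVP to ωB97X-D/6-311+G(d,p)//B3LYP-D3(BJ)/def2-SVP raises the barrier, counted from the separated molecules, by 6.4 kcal/mol. With that second functional and a third basis set, in electronic energy in the gas phase, the change from B3LYP-D3(BJ)/def2-SVP to ωB97X-D/def2-TZVP//B3LYP-D3(BJ)/def2-SVP raises the barrier, counted from the separated molecules, by 8.9 kcal/mol.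

A barrier from this saddle point gets quoted with its level beside it, every time. Now the heights themselves: the barrier in electronic energy above the separated molecules in the gas phase, always with the saddle point and the minima on both sides as optimised at B3LYP-D3(BJ)/def2-SVP, comes to 13.6 kcal/mol at B3LYP-D3(BJ)/def2-SVP, 18.8 kcal/mol at B3LYP/def2-SVP, 20.0 kcal/mol at ωB97X-D/6-311+G(d,p) and 22.5 kcal/mol at ωB97X-D/def2-TZVP.

Next, the two ends of the step, in the same order of levels. First comes a reaction energy of -69.7 kcal/mol at B3LYP-D3(BJ)/def2-SVP in the gas phase, in electronic energy, between the separate, relaxed molecules of the two sides. Second in the row stands a reaction energy of -64.4 kcal/mol at B3LYP/def2-SVP//B3LYP-D3(BJ)/def2-SVP in the gas phase, in electronic energy, between the separate, relaxed molecules of the two sides. Third stands a reaction energy of -69.3 kcal/mol at ωB97X-D/6-311+G(d,p)//B3LYP-D3(BJ)/def2-SVP in the gas phase, in electronic energy, between the separate, relaxed molecules of the two sides. The row closes with a reaction energy of -67.2 kcal/mol at ωB97X-D/def2-TZVP//B3LYP-D3(BJ)/def2-SVP in the gas phase, in electronic energy, between the separate, relaxed molecules of the two sides.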